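`CC1(C)C(=O)N(c2cc[c:3]([Br:1])cc2)c2ncccc21.[Cu:4]<-1([N:2]2CCCC2=O)<-[n]2ccccc2-c2cccc[n]12`

Our organic partner is an aryl bromide: Br1 sits on C3 of a benzene ring, and the ring position para to C3 carries the nitrogen of a five-membered lactam fused to a pyridine ring, with two methyl groups on the carbon beside the carbonyl. We put the whole step on the board: `CC1(C)C(=O)N(c2cc[c:3]([Br:1])cc2)c2ncccc21.[Cu:4]<-1([N:2]2CCCC2=O)<-[n]2ccccc2-c2cccc[n]12>>[Cu:4]<-1([Br:1])([N:2]2C(CCC2)=O)(<-[n]2ccccc2-c2cccc[n]12)[c:3]1ccc(N2c3ncccc3C(C)(C2=O)C)cc1`. The drawing shows an oxidative addition of an aryl halide to a neutral copper complex. In the starting complex Cu4 bears bipyridine and a deprotonated pyrrolidinone. On the metal side, N2 belongs to a five-membered lactam ring, with the carbonyl carbon bonded to N2, and both pyridine rings of the bipyridine stay bonded to Cu4 throughout the drawing. The source of coordinates and energies is a neural network potential, OrbMol v2. As drawn, Cu4-C3 and Cu4-Br1 form, and C3-Br1 breaks.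

The drawing leaves us several questions. Do the two partners share one complex at the start, and does Cu4 already hold the aryl bromide? At the start the two molecules lie together as one complex. At the start the aryl halide lies beside the complex and is not bound to Cu4, so the barrier holds its whole approach. Which spin state do we assign? All three points were computed with paired spins, as a singlet.

How far has C3-Br1 stretched by the saddle point? C3-Br1 runs from 1.90 Å through 2.24 Å at the transition state to 3.16 Å. Which of the new bonds to Cu4 settles first? Cu4-C3 runs from 2.05 Å at the saddle to 1.90 Å at the end. Cu4-Br1 is 2.37 Å at the saddle point and 2.36 Å at the end. What happens to the lactam nitrogen on the metal? Cu4-N2 moves from 1.96 Å at the saddle point to 1.89 Å at the end. How do the angles around Cu4 open and close? The angle C3-Cu4-Br1 passes from 60° at the transition state to 95° at the end. The angle N2-Cu4-C3 is 97° in the transition state and 80° at the end.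

What does the climb cost us, and where does the end lie? OrbMol v2 aims to copy ωB97M-V/def2-TZVPD, and a small network trained at this level on similar steps corrected the electronic energies. Zero-point energy is left out of the electronic energies. Barriers count from the starting form, in gas-phase electronic energy, where nothing else is named. We write down a climb of 37.5 kcal/mol in electronic energy to the saddle point, and beside it we write a barrier of 36.0 kcal/mol in free energy (298 K, one atmosphere, low modes treated after Grimme). The barrier is counted from one arrangement and conformer of the partners, and a lower one is not ruled out. The end lies 29.6 kcal/mol above the start in electronic energy. Thermal terms come from the potential without the correction. In free energy at 298 K, end minus start is 27.3 kcal/mol.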